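`C[C:7](C)=[C:3](O)/[N:5]=[CH:1]\C`

Question: what does replacing the hydrogen on C1 by an amino group do to the barrier of this four-atom ring closure, and to its saddle point?

Read the structures as drawn. In the hydrogen member, `C[C:7](C)=[C:3](O)/[N:5]=[CH:1]\C`, the chain C7, C3, N5, C1 carries two methyl groups on C7, a hydroxy group on C3, and a methyl group and a hydrogen on C1. In the amino member, `C[C:7](C)=[C:3](O)/[N:5]=[C:1](\C)N`, everything is the same except that the hydrogen on C1 is replaced by an amino group. The products are `C[C:7]1(C)[C:3](O)=[N:5][CH:1]1C` and `C[C:7]1(C)[C:3](O)=[N:5][C:1]1(C)N`, each with a four-membered ring. C7-C1 forms, C3-C7 drops to a single bond, C3-N5 rises to a double bond, and C1-N5 drops to a single bond. The varied group sits directly on C1, an atom that gains a bond.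

From the structures alone, the forecaster reasoned that the lone pair of the amino group would be conjugated with the C1-N5 double bond in the reactant and would stabilise it. It reasoned that this conjugation would be largely switched off once C1 pyramidalises, so that the amino group should help the reactant more than the transition state. The forecaster thought that the amino group would also make C1 less electrophilic toward C7. It expected a further cost from C1 becoming quaternary beside the two methyl groups on C7. The forecaster expected the hydrogen member to have the lower barrier, with the loss of conjugation as the main term.

A word on conventions: energies are given in electronic energy at B3LYP-D3/TZVP in the gas phase, unless something else is named, and a barrier is counted from the reactant as the data set optimised it on its own. The energies are the RGD1 data set's own, at B3LYP-D3/TZVP; the set assigned each saddle point to its reaction with a trained classifier and reports no path followed from any of them at a DFT level; bond orders and charges are ours, at B3LYP-D3(BJ)/def2-SVP on the data set's geometries. On which member has which barrier: the blind forecast that the hydrogen member would have the lower barrier does not hold: the barrier in electronic energy at B3LYP-D3/TZVP in the gas phase (above the reactant as the data set optimised it on its own) for the hydrogen member, 36.4 kcal/mol, is higher than that for the amino member, 34.8 kcal/mol. As a difference between the two, the barrier in electronic energy at B3LYP-D3/TZVP in the gas phase (above the reactant as the data set optimised it on its own) of the amino member lies 1.6 kcal/mol below that of the hydrogen member. The blind forecast of 4.0 kcal/mol for the gap by which the hydrogen member would lie below the other, both barriers taken in electronic energy at B3LYP-D3/TZVP in the gas phase (above the reactant as the data set optimised it on its own), came out 5.6 kcal/mol too large.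

Now the two saddle points, where the reacting atoms form a ring of four atoms. The bond to ask about is the one at the substituted carbon, C7-C1. For its length, C7-C1 at the transition state of the hydrogen member, 2.26 Å, is longer than C1-C7 at the transition state of the amino member, 2.20 Å. To say how far it has changed a definition is needed: bond orders are Wiberg bond orders in the IAO basis, at B3LYP-D3(BJ)/def2-SVP on the data set's geometries. By that count, the share of its change in bond order that C7-C1 has made at the transition state of the hydrogen member, 45%, and the share of its change in bond order that C1-C7 has made at the transition state of the amino member, 42%, are about the same. As for position, the transition state is central in both members.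

What remains is the energy of the ring against the open chain: the reaction energy in electronic energy at B3LYP-D3/TZVP in the gas phase (between the molecules of the two sides, each as the data set optimised it on its own) for the hydrogen member, -4.5 kcal/mol, is lower than that for the amino member, 11.2 kcal/mol.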